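What sits at the atoms that react? The drawing tells that much: `[CH2:8]=[S+:1][O-:4].N#CC[C:7]#[CH:9]>>N#CC[C:7]1=[CH:9][CH2:8][S:1][O:4]1`. C8 is a methylene end, doubly bonded to S1, which carries the positive formal charge; O4 on S1 carries the negative one. In the alkyne, C9 bears a hydrogen, and C7 bears a methylene group with the cyano group on it. The step drawn here, read from left to right, is a 1,3-dipolar cycloaddition of a sulfine (a thiocarbonyl oxide) to an alkyne. C8-C9 and O4-C7 form, and the product has a ring of five atoms: C7, C9, C8, S1 and O4. C8-S1 drops to a single bond, and C7-C9 drops from a triple to a double bond.

What has to be known before anyone quotes the barrier of this step? Which kind of energy is meant, counted from where, at which level, in which medium? And how far does the number move when one of these changes?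

The convention comes first: energies are given in electronic energy at ωB97M-V/def2-TZVP//B3LYP-D3(BJ)/def2-SVP in the gas phase and a barrier is counted from the separated molecules, unless something else is named. On that footing the calculation gives the step an 18.9 kcal/mol barrier above the separated molecules, in electronic energy at ωB97M-V/def2-TZVP//B3LYP-D3(BJ)/def2-SVP in the gas phase.

Is bare electronic energy enough? What does zero-point energy make of it? The step then has a 20.1 kcal/mol barrier above the separated molecules, in electronic energy with zero-point energy at ωB97M-V/def2-TZVP//B3LYP-D3(BJ)/def2-SVP in the gas phase.

What of enthalpy? The enthalpy of activation is the enthalpy of the saddle point minus that of the separated molecules. This step carries a 19.5 kcal/mol barrier above the separated molecules, in enthalpy at ωB97M-V/def2-TZVP//B3LYP-D3(BJ)/def2-SVP in the gas phase.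

And free energy, where the choices multiply? With harmonic vibrations, the step needs a 32.1 kcal/mol barrier above the separated molecules, in free energy (harmonic, 1 atm) at ωB97M-V/def2-TZVP//B3LYP-D3(BJ)/def2-SVP in the gas phase.

Does the treatment of low modes matter? With that treatment, the step has a 32.5 kcal/mol barrier above the separated molecules, in free energy (low modes after Grimme, 1 atm) at ωB97M-V/def2-TZVP//B3LYP-D3(BJ)/def2-SVP in the gas phase.

And the standard state? The harmonic treatment gives a 30.2 kcal/mol barrier above the separated molecules, in free energy (harmonic, 1 M) at ωB97M-V/def2-TZVP//B3LYP-D3(BJ)/def2-SVP in the gas phase. The treatment of low modes gives a 30.6 kcal/mol barrier above the separated molecules, in free energy (low modes after Grimme, 1 M) at ωB97M-V/def2-TZVP//B3LYP-D3(BJ)/def2-SVP in the gas phase.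

What of the level itself, with the structures held fixed? On the geometries optimised at B3LYP-D3(BJ)/def2-SVP, the saddle point's and those of the minima on both sides, the barrier in electronic energy above the separated molecules in the gas phase comes to 8.8 kcal/mol at B3LYP-D3(BJ)/def2-SVP, 8.3 kcal/mol at B3LYP-D3(BJ)/6-31G(d), 18.8 kcal/mol at M06-2X/def2-TZVP, 8.2 kcal/mol at PBE0-D3(BJ)/def2-SVP and 18.9 kcal/mol at ωB97M-V/def2-TZVP.

What of the medium around the molecules? For one solvent, going from the gas phase to a conductor-like polarizable continuum model of toluene at B3LYP-D3(BJ)/def2-SVP, in electronic energy, raises the barrier, counted from the separated molecules, by 1.8 kcal/mol. For the other, going from the gas phase to a conductor-like polarizable continuum model of acetonitrile at B3LYP-D3(BJ)/def2-SVP, in electronic energy, raises the barrier, counted from the separated molecules, by 3.5 kcal/mol.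

Where does the step lead? The step has a -50.3 kcal/mol reaction energy between the minima at the two ends of the path, in electronic energy at ωB97M-V/def2-TZVP//B3LYP-D3(BJ)/def2-SVP in the gas phase. The path shows a -60.3 kcal/mol reaction energy between the minima at the two ends of the path, in electronic energy at B3LYP-D3(BJ)/def2-SVP in the gas phase.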